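The forecaster's first thought on seeing the structures was that a formyl group would hop from carbon to oxygen while a small ring closes. Let us put the two drawings side by side on the board: the reactant `C=[C:6](O[CH:1]=[O:2])[CH:9]=O` and the product `C=[C:6]1O[CH:1]1[O:2][CH:9]=O`. In the reactant, C6 is the inner carbon of a terminal alkene; it carries the aldehyde carbon C9 and an oxygen that leads on to the formate carbon C1, which is double-bonded to O2. In the product, C6, that same bridging oxygen and C1 make up a three-membered ring with the methylene group still hanging outside it, and C9 now sits on O2 as a new formate. We read the changes off the drawings. C6-C1 forms. C9-O2 forms. C6-C9 breaks. C1-O2 drops to a single bond.

Now the reasoning from the structures alone. The forecaster reasoned that the reactant enjoys conjugation between the aldehyde and the alkene, and that the product would give this up. It reasoned further that the trigonal formate carbon would become a tetrahedral carbon inside a small ring with a double bond outside it, so the product should lie above the reactant in energy. The forecaster inferred that the transition state should look like the product and should therefore come late on the path. The forecaster argued that a migrating carbon would have to pass close to both of its termini, and that no easy route should exist for such a shift. It expected a demanding climb of the kind that ring-building rearrangements would show. For the geometry, the forecaster pictured the breaking carbon-carbon bond as clearly stretched, and it pictured the new carbon-oxygen bond as longer than in a finished ester yet already bonding.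

We turn to the optimised saddle point and start with its shape. The reacting atoms C6, C1, O2 and C9 close a ring of four atoms there, and the path runs in one stage. We take the breaking bond as our entry. It starts from a C6-C9 distance of 1.49 Å at the reactant end of the path, and the saddle point has a C6-C9 distance of 1.90 Å at the transition state. On that stretch, the forecast of 2.05 Å for C6-C9 came out 0.15 Å too long, which counts as a hit. Next we look at where the formyl carbon is landing. The same structure shows a C9-O2 distance of 1.76 Å, on the way to a C9-O2 distance of 1.37 Å at the product end of the path. The blind forecast of 1.85 Å for C9-O2 at the transition state came out 0.09 Å too long, which counts as a hit. The ring-closing contact completes the geometry, with a C6-C1 distance of 1.65 Å.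

How far along is each of these bonds? A word on definitions before we write anything down: by bond order is meant the Wiberg bond order in the IAO basis, by charge the IAO charge, at B3LYP-D3(BJ)/def2-SVP. In those terms, C6-C1 has made 58% of its change in bond order at the transition state, and C6-C9 has made 56% of its change in bond order. For the bond to oxygen, C9-O2 has made 46% of its change in bond order. Averaging is done for us too: the three forming and breaking bonds have made 53% of their change in bond order on average, and the calculation attaches a synchronicity of 0.93 at the transition state. As to where the saddle point sits on the path, the blind forecast that the transition state would be late does not hold: the transition state is central.

That leaves the energies, and we fix our convention for them: the level is ωB97M-V/def2-TZVP//B3LYP-D3(BJ)/def2-SVP in the gas phase and the energies are given in electronic energy, unless something else is named; a barrier is counted from the minimum at the reactant end of the path. Between the two ends we find a 28.5 kcal/mol reaction energy in electronic energy between the minima at the two ends of the path at ωB97M-V/def2-TZVP//B3LYP-D3(BJ)/def2-SVP in the gas phase. The height of the saddle point is the remaining entry on the board, and the calculation gives an 86.2 kcal/mol barrier in electronic energy above the minimum at the reactant end of the path at ωB97M-V/def2-TZVP//B3LYP-D3(BJ)/def2-SVP in the gas phase. Against that number, the blind forecast of 52.0 kcal/mol for the barrier in electronic energy above the minimum at the reactant end of the path at ωB97M-V/def2-TZVP//B3LYP-D3(BJ)/def2-SVP in the gas phase came out 34.2 kcal/mol too low.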